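`C[C:8](Cl)=[C:6]=O.C[C:7](Cl)=[C:3]=O`

Two bonds have to form, C8-C3 and C6-C7, and no pair of bonded atoms comes apart. C8-C6 drops to a single bond, and C7-C3 drops to a single bond in the same step. Both partners are the same molecule, `CC(Cl)=C=O`. The product, `C[C@:8]1(Cl)[C:6](=O)[C@@:7](C)(Cl)[C:3]1=O`, is a four-membered ring of C8, C6, C7 and C3, with C6 and C3 as carbonyl carbons and a methyl group and a chlorine on each of C8 and C7.

A sceptic wants to know where any barrier for this step comes from. Where was the saddle point located? It and the minima on both sides were optimised at B3LYP-D3(BJ)/def2-SVP in gas phase, and every other level named here is a single point on those geometries. How high is the barrier at the geometry's own level, and how far does the number differ from level to level? Barriers are counted from the separated molecules; unless something else is named they are given in electronic energy, in the gas phase, at B3LYP-D3(BJ)/def2-SVP. The step has a 6.8 kcal/mol barrier in electronic energy above the separated molecules at B3LYP-D3(BJ)/def2-SVP in the gas phase. The balance of the whole step is a -37.3 kcal/mol reaction energy in electronic energy between the separate, relaxed molecules of the two sides at B3LYP-D3(BJ)/def2-SVP in the gas phase.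

What does B3LYP/def2-SVP give on the same geometries? On those geometries the calculation yields a 14.7 kcal/mol barrier in electronic energy above the separated molecules at B3LYP/def2-SVP//B3LYP-D3(BJ)/def2-SVP in the gas phase. For the whole step the calculation has a -29.7 kcal/mol reaction energy in electronic energy between the separate, relaxed molecules of the two sides at B3LYP/def2-SVP//B3LYP-D3(BJ)/def2-SVP in the gas phase. How large is the shift? Set against B3LYP-D3(BJ)/def2-SVP, B3LYP/def2-SVP//B3LYP-D3(BJ)/def2-SVP raises the barrier, counted from the separated molecules, by 7.9 kcal/mol, both in electronic energy in the gas phase.

Now the basis set changes: what does B3LYP/6-31G(d) give? On the same geometries the step has a 16.2 kcal/mol barrier in electronic energy above the separated molecules at B3LYP/6-31G(d)//B3LYP-D3(BJ)/def2-SVP in the gas phase. The balance of the step comes out as a -30.4 kcal/mol reaction energy in electronic energy between the separate, relaxed molecules of the two sides at B3LYP/6-31G(d)//B3LYP-D3(BJ)/def2-SVP in the gas phase. Again the shift has to be stated. Set against B3LYP-D3(BJ)/def2-SVP, B3LYP/6-31G(d)//B3LYP-D3(BJ)/def2-SVP raises the barrier, counted from the separated molecules, by 9.4 kcal/mol, both in electronic energy in the gas phase.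

One question of the same kind remains: what does PBE0-D3(BJ)/def2-SVP give on those geometries? On the same geometries the step has a 4.9 kcal/mol barrier in electronic energy above the separated molecules at PBE0-D3(BJ)/def2-SVP//B3LYP-D3(BJ)/def2-SVP in the gas phase. For the whole step there is a -44.1 kcal/mol reaction energy in electronic energy between the separate, relaxed molecules of the two sides at PBE0-D3(BJ)/def2-SVP//B3LYP-D3(BJ)/def2-SVP in the gas phase. What is the shift here? Set against B3LYP-D3(BJ)/def2-SVP, PBE0-D3(BJ)/def2-SVP//B3LYP-D3(BJ)/def2-SVP lowers the barrier, counted from the separated molecules, by 1.9 kcal/mol, both in electronic energy in the gas phase.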